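`O=c1o[cH:8][cH:1][cH:7][c:9]1C(F)(F)F.C[C:6]#[CH:4]`

Two bonds have to be made here, C9-C4 and C8-C6, and none has to break outright: `O=c1o[cH:8][cH:1][cH:7][c:9]1C(F)(F)F.C[C:6]#[CH:4]>>C[C:6]1=[CH:4][C@@:9]2(C(F)(F)F)C(=O)O[C@@H:8]1[CH:1]=[CH:7]2`. As drawn, from left to right, this step is a Diels-Alder reaction of a 2-pyrone with an alkyne. Take the drawing atom by atom. C9 carries the trifluoromethyl group and is bonded to the ring carbonyl carbon. C8 is the ring carbon bonded to the ring oxygen, and it carries a hydrogen. On the alkyne, C6 carries the methyl group and C4 carries a hydrogen. So the hydrogen-bearing alkyne carbon C4 goes onto the carbon with the trifluoromethyl group, and the methyl-bearing C6 goes onto the carbon next to the ring oxygen.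

Around those two new bonds the rest of the drawing has to shift. C4-C6 goes from a triple bond to a double bond. C1-C8 and C9-C7 drop to single bonds, and C7-C1 rises to a double bond. The ester group stays on in the product, as a bridge between C9 and C8.

What a synthetic chemist wants from this step is plain: where the transition state lies on the path, how high it stands, and what the two new bonds look like there and beyond it. Energies are given in electronic energy at B3LYP-D3(BJ)/def2-SVP in the gas phase, unless something else is named, and a barrier is counted from the complex of the two partners. Bond orders are Wiberg bond orders in the IAO basis. The path runs in one stage.

Where does the transition state lie? 41% of the stretch of the path in which the bonds change lies before the transition state. Judged by how far the bond changes have come at the transition state, 34% on average (under 40% early, over 60% late), the transition state is early; the per cent of the stretch says where it lies on the way, which is another measure. At that point the atoms to look at are C9 and C4, then C8 and C6. At 41% of the stretch of the path in which the bonds change the electronic energy at B3LYP-D3(BJ)/def2-SVP in the gas phase is 25.1 kcal/mol above the complex of the two partners, with C9-C4 at 2.26 Å (bond order 0.32), C8-C6 at 2.18 Å (0.35).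

How high is the climb to that point? The calculation gives a 25.1 kcal/mol barrier in electronic energy above the complex of the two partners at B3LYP-D3(BJ)/def2-SVP in the gas phase, and right beside it stands a 27.6 kcal/mol barrier in electronic energy above the complex of the two partners at ωB97M-V/def2-TZVP//B3LYP-D3(BJ)/def2-SVP in the gas phase.

Further along the path, the same two pairs of atoms are the ones to look at: C9 with C4, and C8 with C6. At 74% of the stretch of the path in which the bonds change the electronic energy at B3LYP-D3(BJ)/def2-SVP in the gas phase is 4.6 kcal/mol above the complex of the two partners, with C9-C4 at 1.97 Å (bond order 0.73), C8-C6 at 1.77 Å (0.81). From the point at 74% of that stretch the energy has 35.7 kcal/mol yet to fall to the minimum at the product end of the path. For the whole step the calculation finds a reaction energy in electronic energy between the minima at the two ends of the path at B3LYP-D3(BJ)/def2-SVP in the gas phase that comes to -31.1 kcal/mol.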